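Student: Here is a step, `CC(C)[C:6]1=[CH:2][CH2:7][N:3]=[N:8][C@@H:4]1C>>CC(C)/[C:6]([CH:2]=[CH2:7])=[CH:4]\C.[N:3]#[N:8]`; what can you read off it, and what do I carry from it to a further step of its kind?

Tutor: Start with the groups on the drawing. In the ring `CC(C)[C:6]1=[CH:2][CH2:7][N:3]=[N:8][C@@H:4]1C`, C4 carries a methyl group and one hydrogen, and C6, its neighbour, carries an isopropyl group. As drawn, from left to right, this step is a retro-Diels-Alder loss of dinitrogen from a 3,6-dihydropyridazine to a diene. The ring has six members: C6, C2, C7, N3, N8 and C4. C7 is a methylene carbon bonded to N3, C2 bears one hydrogen and stands double-bonded to C6, and N3 and N8 are double-bonded to each other. C4 is a stereocentre as drawn. On the product side stand two molecules: the open-chain diene `CC(C)/[C:6]([CH:2]=[CH2:7])=[CH:4]\C` and dinitrogen `[N:3]#[N:8]`. C7-N3 breaks and C4-N8 breaks, and these two are the bonds that are gone; the product side joins no pair of atoms that was unjoined in the ring. C7-C2 rises to a double bond, C6-C4 rises to a double bond, and C2-C6 drops to a single bond. N8-N3 rises to a triple bond. In the diene C7 is a terminal methylene carbon, C4 bears the methyl group and a hydrogen, and the drawing sets that methyl group on the same side of C6-C4 as the isopropyl group on C6.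

A reaction energy is the difference between the separate, relaxed molecules of the two sides; the energies are electronic, in the gas phase; the two levels differ in how the energy is computed, not in the structures: the geometries are those of B3LYP-D3(BJ)/def2-SVP. From B3LYP/def2-SVP to B3LYP-D3(BJ)/def2-SVP this step's reaction energy goes from -32.4 kcal/mol to -28.1 kcal/mol, a shift of +4.3 kcal/mol. Over 345 counted steps of this class, the median shift is +3.9 kcal/mol, with eight of ten between +3.3 kcal/mol and +5.6 kcal/mol; this step, one of those counted, lies inside that span. On a further step of the class, its reaction energy at B3LYP/def2-SVP plus 3.9 kcal/mol stands for the one at B3LYP-D3(BJ)/def2-SVP; 1.7 kcal/mol is the margin, that span's farthest reach from its median; it is the shift's spread that the margin measures: how near either level comes to the true value is another matter. This step by the rule: -32.4 kcal/mol plus 3.9 kcal/mol comes to -28.5 kcal/mol; at B3LYP-D3(BJ)/def2-SVP the calculation gives -28.1 kcal/mol; the difference, 0.4 kcal/mol, is inside the margin.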